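`C[Si](C)(C)/[CH:1]=[CH:8]\C.C[C:9](=[O:7])[O:2][OH:3]>>C[Si](C)(C)[C@H:1]1[C@@H:8](C)[O:3]1.C[C:9]([OH:7])=[O:2]`

`COC(OC)/[CH:1]=[CH:8]\C.C[C:9](=[O:7])[O:2][OH:3]>>COC(OC)[C@H:1]1[C@@H:8](C)[O:3]1.C[C:9]([OH:7])=[O:2]`

Taken from left to right as drawn, the one reaction is an epoxidation of an alkene by a peracid (the Prilezhaev reaction) and so is the other.

The trimethylsilyl member and the dimethoxymethyl member have the same peracid on the left-hand side and acetic acid on the right-hand side. In the peracid, O3 carries H3 and is bonded to O2, O2 is bonded to C9, and O7 is double-bonded to C9. Beside the peracid on the left stands an alkene with its double bond between C1 and C8; on the right, beside the acid, stands an epoxide. The bond changes are the same in both members. C8-O3 forms and C1-O3 forms, and the three atoms C1, C8 and O3 make up the three-membered ring of the epoxide. H3-O7 is a new bond. O3-H3 breaks and O3-O2 breaks. C8-C1 drops to a single bond. C9-O7 drops to a single bond and O2-C9 rises to a double bond, so in the acid O7 carries the hydrogen and O2 is the carbonyl oxygen. The one group that is changed stands on C1 on both sides, directly on an atom whose bonds change: in the trimethylsilyl member it is a silicon with three methyl groups, in the dimethoxymethyl member a carbon with one hydrogen and two methoxy groups.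

The four reaction energies are electronic energies, computed at B3LYP-D3(BJ)/def2-SVP; one definition serves both members: right-hand side less left-hand side, taken between the separate, relaxed molecules of the two sides; the same structures, those optimised in the gas phase, are used in both media; two reaction energies within 1.0 kcal/mol of each other are too close to call; otherwise the more negative one is named as the lower.

In the gas phase the reaction energy of the trimethylsilyl member is -46.4 kcal/mol and that of the dimethoxymethyl member -50.1 kcal/mol: the dimethoxymethyl member is lower in reaction energy by 3.7 kcal/mol.

In a conductor-like polarizable continuum model of acetonitrile, -49.0 kcal/mol is computed as the reaction energy of the trimethylsilyl member, -52.5 kcal/mol as that of the dimethoxymethyl member; the difference comes to 3.5 kcal/mol, and the lower value belongs to the dimethoxymethyl member.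

The dimethoxymethyl member's reaction energy less the trimethylsilyl member's equals the energy of an exchange on paper, in which the dimethoxymethyl member's reaction runs forwards and the trimethylsilyl member's backwards.

The shifts from the gas phase to the conductor-like model of acetonitrile are -2.6 kcal/mol (the trimethylsilyl member) and -2.4 kcal/mol (the dimethoxymethyl member); the difference was -3.7 kcal/mol and becomes -3.5 kcal/mol: a change of 0.2 kcal/mol.

From 412 reactions of this class 570 pairs were formed and counted: by size, reaction energies shift by 2.7 kcal/mol in the median and differences change by 0.3 kcal/mol; eight in ten differences change by no more than 0.8 kcal/mol; of 314 pairs with a lower member in the gas phase, that member is still the lower in the conductor-like model of acetonitrile in 288, the other one in none, and the call is too close in 26; that count includes this pair.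

Looking ahead to the next pair of this class, no correction is applied: the difference in the gas phase is taken over in the conductor-like model of acetonitrile, and eight times out of ten that misses by 0.8 kcal/mol or less; the ranking is kept in 288 of 314 ranked pairs; one reaction energy alone shifts by 2.7 kcal/mol in the median, at least double the 0.3 kcal/mol of a difference; the counts compare one setting with the other and give no verdict on the continuum model.

Carried over unchanged, this pair's difference would be off by 0.2 kcal/mol, within the 0.8 kcal/mol allowed; in the gas phase as in the conductor-like model of acetonitrile, the lower reaction energy belongs to the dimethoxymethyl member.

How often such an estimate holds was counted on some computed cases of the class; for further cases it may hold less often.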